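Nitro member: `[CH:2]#[N+:4][NH-:1].C[C:6]([N+](=O)[O-])=[CH2:5]>>C[C@:6]1([N+](=O)[O-])[CH:2]=[N:4][NH:1][CH2:5]1`. Ethyl member: `[CH:2]#[N+:4][NH-:1].CC[C:6](C)=[CH2:5]>>CC[C@:6]1(C)[CH:2]=[N:4][NH:1][CH2:5]1`.

The two reactions shown share their class: either one, taken from left to right as drawn, is a 1,3-dipolar cycloaddition of a nitrile imine to an alkene.

Same in both: the left-hand side has the nitrile imine `[CH:2]#[N+:4][NH-:1]`, with a C2-N4 triple bond, a formal plus charge on N4 and a formal minus charge on N1. Next to it stands an alkene whose methylene end C5 is double-bonded to C6, and C6 carries a methyl group. The right-hand side is one neutral molecule with a five-membered ring, running C2, N4, N1, C5, C6. Two bonds form: C2-C6 and N1-C5. C6-C5 drops to a single bond. C2-N4 is a double bond on the right-hand side. The formal charges on N4 and N1 are gone.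

The one change: C6 bears a nitro group in the nitro member and an ethyl group in the ethyl member. That group sits directly on C6, an atom whose bonds change, on both sides of the reaction. On the right-hand side, C6 is the ring carbon bonded to C2 and C5.

One definition serves both members: right-hand side less left-hand side, taken between the separate, relaxed molecules of the two sides; only the medium changes; the reaction energies stay electronic and at B3LYP-D3(BJ)/def2-SVP; reactants and products keep their gas-phase structures, and the solvent model is applied to these in a single-point calculation; a difference of 1.0 kcal/mol or less is too close to call; above that, the lower reaction energy is the more negative or less positive one.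

Taken in the gas phase, the reaction energy is -61.6 kcal/mol in the nitro member's case and -60.4 kcal/mol in the ethyl member's; the nitro member's reaction energy is the lower of the two, by 1.2 kcal/mol.

In a conductor-like polarizable continuum model of acetonitrile, -59.4 kcal/mol is computed as the reaction energy of the nitro member, -59.2 kcal/mol as that of the ethyl member; with a difference of 0.2 kcal/mol no lower member is named.

The ethyl member's reaction energy less the nitro member's equals the energy of an exchange on paper, in which the ethyl member's reaction runs forwards and the nitro member's backwards.

Putting the conductor-like model of acetonitrile in place of the gas phase shifts the nitro member's reaction energy by +2.2 kcal/mol and the ethyl member's by +1.2 kcal/mol; the difference between the two changes by 1.0 kcal/mol, from +1.2 kcal/mol to +0.2 kcal/mol.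

In this class, where 149 pairs of 178 reactions are counted, the median shift of a reaction energy is 1.1 kcal/mol in size, the median change of a difference 0.8 kcal/mol; eight in ten differences change by 1.2 kcal/mol or less; 101 pairs can be ranked in the gas phase, and in the conductor-like model of acetonitrile the ranking is unchanged in 87, reversed in none and lost, as too close, in 14; this pair was itself counted.

Given a further pair from this class, take the difference as it stands in the gas phase and use that value in the conductor-like model of acetonitrile: eight pairs out of ten stay within 1.2 kcal/mol; of the 101 ranked pairs the ranking survives in 87; single reaction energies are shifted more, but less than twice as much: 1.1 kcal/mol against 0.8 kcal/mol in the median; agreement between the two settings is counted; the accuracy of the continuum model is a separate matter.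

For this pair the rule is off by 1.0 kcal/mol, a miss within the 1.2 kcal/mol that covers eight pairs in ten; the nitro member lies lower in the gas phase, while in the conductor-like model of acetonitrile no lower member can be named.

How often such an estimate holds was counted on some computed cases of the class; for further cases it may hold less often.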